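Before any number is trusted, what do the structures themselves say? The reactant `C=[C:3]1N=[CH:6][O:7][C:1]1=O` is a ring of five atoms. C3 carries an exocyclic methylene group and is bonded to the ring nitrogen and to C1. C1 is a carbonyl carbon, bonded to the ring oxygen O7 as well. C6 bears a hydrogen, is doubly bonded to the nitrogen and singly bonded to O7.

The products are `O=[C:1]=[O:7]` and `C=[C:3]1[CH:6]=N1`. To let carbon dioxide leave, C1-C3 breaks and C6-O7 breaks. C1-O7 rises to a double bond. What stays is closed by C3-C6, a new bond, and the product that holds it is a ring of three atoms with the methylene group still on C3. At the saddle point the reacting atoms C1, C3, C6 and O7 form a ring of four atoms.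

What has to be known about the geometries? The saddle point and the minima on both sides of it were optimised at B3LYP-D3(BJ)/def2-SVP in the gas phase. Every other level is a single point on those same geometries. How high is the barrier, and how does the number depend on the level that is named with it?

A convention comes before the answer: energies are given in electronic energy at B3LYP-D3(BJ)/def2-SVP in the gas phase, unless something else is named, and a barrier is counted from the minimum at the reactant end of the path.

What does leaving out the dispersion term do, with everything else kept? In the calculation, set against B3LYP-D3(BJ)/def2-SVP, B3LYP/def2-SVP//B3LYP-D3(BJ)/def2-SVP moves the barrier, counted from the minimum at the reactant end of the path, by 0.2 kcal/mol, which counts as about the same, both in electronic energy in the gas phase.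

And what of a level with another name in both places? Here, set against B3LYP-D3(BJ)/def2-SVP, M06-2X/def2-TZVP//B3LYP-D3(BJ)/def2-SVP moves the barrier, counted from the minimum at the reactant end of the path, by 1.0 kcal/mol, which counts as about the same, both in electronic energy in the gas phase.

Now the barriers themselves, in the same order of levels: on the geometries optimised at B3LYP-D3(BJ)/def2-SVP, the saddle point's and those of the minima on both sides, the barrier in electronic energy above the minimum at the reactant end of the path in the gas phase comes to 93.6 kcal/mol at B3LYP-D3(BJ)/def2-SVP, 93.8 kcal/mol at B3LYP/def2-SVP and 92.6 kcal/mol at M06-2X/def2-TZVP.

One question is still open: what does the step cost or give back between its two ends? For the geometry's own level the answer is a reaction energy of 40.4 kcal/mol in electronic energy between the minima at the two ends of the path at B3LYP-D3(BJ)/def2-SVP in the gas phase. The next level yields a reaction energy of 39.3 kcal/mol in electronic energy between the minima at the two ends of the path at B3LYP/def2-SVP//B3LYP-D3(BJ)/def2-SVP in the gas phase. The third yields a reaction energy of 35.0 kcal/mol in electronic energy between the minima at the two ends of the path at M06-2X/def2-TZVP//B3LYP-D3(BJ)/def2-SVP in the gas phase.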